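`[H]/N=[CH:5]/[CH:6]=[C:3](C)C`

Two methyl groups sit on C3 and one hydrogen on C6 in the reaction `[H]/N=[CH:5]/[CH:6]=[C:3](C)C>>C[CH:3](C)[CH:6]=[C:5]=N`, while C5 bears H5 and a doubly bonded nitrogen that carries a hydrogen of its own. The steps classed with this one are steps that start from one molecule, taken from a public data set and computed anew; they share one pattern of bonds with it: a carbon-hydrogen bond forms, a carbon-hydrogen bond breaks, a carbon-carbon single bond becomes a double bond and a carbon-carbon double bond becomes a single bond. The sorting looks at the changing bonds and at which of them share an atom, at nothing beyond in the molecule; the members hold up to 8 non-hydrogen atoms. The reactant is an open-chain imine: the nitrogen is double-bonded to C5, C5 is single-bonded to C6, and C6 is double-bonded to C3, which puts a carbon-carbon double bond next to the carbon-nitrogen double bond. H5 is the atom that changes its place: the C5-H5 bond breaks and the C3-H5 bond forms, which takes it from one end of the three-carbon chain to the other. The C3-C6 bond drops to a single bond and the C6-C5 bond rises to a double bond. At the saddle point C3, C6, C5 and H5 form a ring of four atoms. The product is a ketenimine: C5 stands in two double bonds and bears no hydrogen, and C3 is the saturated centre of an isopropyl group. Both barriers are electronic energies in the gas phase, counted from the minimum at the reactant end of the path, on geometries from B3LYP-D3(BJ)/def2-SVP. From B3LYP-D3(BJ)/def2-SVP to ωB97M-V/def2-TZVP this step's barrier goes from 78.0 kcal/mol to 81.1 kcal/mol: by +3.1 kcal/mol. Of its class 194 steps are computed alike: for them that move has a median of +2.6 kcal/mol, and eight of ten lie between +1.6 kcal/mol and +4.5 kcal/mol: this step lies inside that span. What carries over to a next step computed alike is the barrier at B3LYP-D3(BJ)/def2-SVP plus the class's median, with an allowance of 1.9 kcal/mol, as an estimate of the barrier at ωB97M-V/def2-TZVP: it held in eight of ten or more of these steps. This step's own two misses: 3.1 kcal/mol with nothing added, 0.5 kcal/mol with the median added (80.6 kcal/mol against 81.1 kcal/mol); the second is within the allowance. This step is one of the 194 steps counted.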